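The forecaster saw the structures and the bonds that change. It saw no number of the calculation. I begin where it began, with the drawing, which is `CSc1ccc([N:9]=[N+:1]=[N-:2])cc1.[CH2:8]=[CH2:5]>>CSc1ccc([N:9]2[N:1]=[N:2][CH2:5][CH2:8]2)cc1`. As drawn, from left to right, this step is a 1,3-dipolar cycloaddition of an azide to an alkene. Partner A is `CSc1ccc([N:9]=[N+:1]=[N-:2])cc1`, which bears N1, N2 and N9, and partner B is `[CH2:8]=[CH2:5]`, which bears C5 and C8.

I read the drawing step by step. N9 carries the aryl ring, and a methylthio group stands in the para position of that ring. N1 sits between N9 and N2. N1 has the positive formal charge and N2 the negative one. On the other side stand two methylene ends, C5 and C8, joined by a double bond. Two bonds form: N9-C8 and N2-C5. A ring of five atoms closes, so the product is a single molecule. C8-C5 drops to a single bond. N9-N1 drops to a single bond as well.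

Now the forecast. The forecaster reasoned that ethylene is a weak partner with no substituent to help. It argued that the methylthio group would soften the barrier only marginally. It thought that two molecules joining into one would lose entropy. It expected that loss to put the free-energy barrier clearly above the electronic one.

Next came the lengths. The forecaster expected any unevenness to come from the azide and from neither end of ethylene. It reasoned, mistakenly, that N2 carries the larger coefficient of the filled orbital; in an azide that coefficient is on the substituted nitrogen, here N9. It concluded that N2-C5 should be the shorter of the two new bonds. It expected N9-C8 to be the longer one because N9 would have to pyramidalize and lose conjugation with the ring. The forecaster judged the transition state central because both partial bonds would still be some way from their final lengths.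

I stop the forecast there and turn to the calculation. How high is the climb? Energies are given in free energy (low modes after Grimme, 1 M) at ωB97M-V/def2-TZVP//B3LYP-D3(BJ)/def2-SVP in the gas phase and a barrier is counted from the separated molecules, unless something else is named. I start with the cost of bending the partners. The electronic distortion energy of partner A at B3LYP-D3(BJ)/def2-SVP in the gas phase, 21.2 kcal/mol, is larger than that of partner B, 5.4 kcal/mol. The 21.2 kcal/mol of electronic energy to distort partner A, the 5.4 kcal/mol of electronic energy to distort partner B and the electronic interaction energy of -13.4 kcal/mol between them add up to the barrier of 13.2 kcal/mol in electronic energy above the separated molecules at B3LYP-D3(BJ)/def2-SVP in the gas phase. For the step itself I write down a barrier that comes to 30.0 kcal/mol above the separated molecules, in free energy (low modes after Grimme, 1 M) at ωB97M-V/def2-TZVP//B3LYP-D3(BJ)/def2-SVP in the gas phase. The blind forecast of 29.0 kcal/mol for the barrier in free energy (low modes after Grimme, 1 M) above the separated molecules at ωB97M-V/def2-TZVP//B3LYP-D3(BJ)/def2-SVP in the gas phase came out 1.0 kcal/mol too low, which counts as a hit. The step as a whole has a reaction energy of -16.5 kcal/mol between the separate, relaxed molecules of the two sides, in free energy (low modes after Grimme, 1 M) at ωB97M-V/def2-TZVP//B3LYP-D3(BJ)/def2-SVP in the gas phase.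

Now the geometry. The path runs in one stage. The optimised structure has N9-C8 at 2.16 Å at the transition state. The forecast of 2.35 Å for N9-C8 came out 0.19 Å too long. The other new bond is N2-C5 at 2.13 Å. The forecast of 2.15 Å for N2-C5 came out 0.02 Å too long, which counts as a hit.

One question remains: how far have the bonds come? By bond order is meant the Wiberg bond order in the IAO basis, by charge the IAO charge, at B3LYP-D3(BJ)/def2-SVP. I note a bond order of 0.32 for N9-C8 at the transition state and a bond order of 0.38 for N2-C5. The old bonds show a bond order of 1.40 for N9-N1 and a bond order of 1.58 for C8-C5. N9-C8 stands at 33% of its change in bond order. N2-C5 stands at 38% of its change in bond order. On average the two forming bonds stand at 35% of their change in bond order. I also write down a synchronicity of 0.94 at the transition state. The blind forecast that the transition state would be central does not hold: the transition state is early.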